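Start with the groups on the reacting atoms, as drawn: `O=[C:5]=[CH:4]Cl.c1csc([CH:2]=[O:9])c1>>O=[C:5]1[C@H:4](Cl)[C@H:2](c2cccs2)[O:9]1`. The step drawn here, read from left to right, is a [2+2] cycloaddition of a ketene with a carbonyl compound to a beta-lactone. What do you have on the left? Two molecules. The ketene is chloroketene: C4 carries a chlorine and a hydrogen and is double-bonded to C5, and C5 is in turn double-bonded to an unlabelled oxygen. The carbonyl partner is the aldehyde of thiophene: C2 carries a hydrogen, is double-bonded to O9, and is attached to the thiophene ring at a ring carbon next to the sulfur. What do you have on the right? One molecule, and it contains a four-membered ring. The ring atoms are C5, C4, C2 and O9. Which bonds are new? C4-C2 forms, joining the chlorine-bearing carbon of the ketene to the aldehyde carbon. C5-O9 forms, joining the carbonyl carbon of the ketene to the aldehyde oxygen. And which bonds are gone? Two double bonds as drawn: C4-C5 drops to a single bond, and C2-O9 drops to a single bond. What sits on the new ring? C5 bears the unlabelled oxygen as a ring carbonyl, C4 bears the chlorine and a hydrogen, and C2 bears the thiophene ring and a hydrogen. The drawing gives C4 and C2 each a defined configuration. Only the level of the energy changes: the geometries are those of B3LYP-D3(BJ)/def2-SVP; the energies are electronic, in the gas phase; a reaction energy is the difference between the separate, relaxed molecules of the two sides. At M06-2X/def2-TZVP this step's reaction energy is -30.6 kcal/mol; at ωB97M-V/def2-TZVP it is -32.5 kcal/mol; the shift is -1.9 kcal/mol. Within the class, over 383 counted steps, the shift has its median at -1.7 kcal/mol; -2.2 kcal/mol to -1.2 kcal/mol holds eight of ten; among those counted, this step lies inside that span. As to a further step of the class, the estimate of the reaction energy at ωB97M-V/def2-TZVP is the value at M06-2X/def2-TZVP less 1.7 kcal/mol, give or take 0.5 kcal/mol, that span's farthest reach from its median; that margin is on the change of level alone. On this step: -30.6 kcal/mol less 1.7 kcal/mol gives -32.3 kcal/mol; the calculation at ωB97M-V/def2-TZVP has -32.5 kcal/mol, a gap of 0.2 kcal/mol, inside the margin.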